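Two groups flank the reacting atoms in `Clc1ccccc1[N:1]=[N+:4]=[N-:6].C[Se][CH:8]=[CH2:3]>>C[Se][C@@H:8]1[N:6]=[N:4][N:1](c2ccccc2Cl)[CH2:3]1`: an aryl ring sits on N1 of the azide, and a methylselanyl group sits on C8 of the alkene. C3 is a methylene end, and N6 is the bare terminal nitrogen. Two bonds form, N1-C3 and N6-C8, and the product is a five-membered ring with N1, N4 and N6 in a row. In this 2-chlorophenyl member, the chlorine stands on the ring carbon next to the one bonded to N1. The 4-nitrophenyl member starts from `[N-:6]=[N+:4]=[N:1]c1ccc([N+](=O)[O-])cc1`, with a nitro group at the ring position opposite the carbon bonded to N1. The partner `C=C[Se]C` is the same in both, and the one change lies in the aryl group on N1.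

The forecaster reasoned that the selenium lone pair would raise the occupied orbital of the alkene. It reasoned that the azide would then be the electron-poor partner and that anything lowering its accepting orbital should lower the barrier. The forecaster expected the para-nitro group to pull electron density out of the azide through the ring, and that should help both forming bonds. The forecaster judged the ortho-chlorine a moderate inductive withdrawer that would twist the ring out of the azide plane. The forecaster concluded that the 4-nitrophenyl member would have the lower barrier and that the gap would be clear.

Here the level is ωB97M-V/def2-TZVP//B3LYP-D3(BJ)/def2-SVP in the gas phase, energies are told in electronic energy and a barrier is measured from the separated molecules, save where something else is named. On the ordering of the pair, the blind forecast that the 4-nitrophenyl member would have the lower barrier does not hold: the barrier in electronic energy above the separated molecules at ωB97M-V/def2-TZVP//B3LYP-D3(BJ)/def2-SVP in the gas phase for the 2-chlorophenyl member, 18.9 kcal/mol, is lower than that for the 4-nitrophenyl member, 20.7 kcal/mol. The blind forecast of 2.0 kcal/mol for the gap by which the 4-nitrophenyl member would lie below the other, both barriers taken in electronic energy above the separated molecules at ωB97M-V/def2-TZVP//B3LYP-D3(BJ)/def2-SVP in the gas phase, came out 3.8 kcal/mol too large. Set side by side, the barrier in electronic energy above the separated molecules at ωB97M-V/def2-TZVP//B3LYP-D3(BJ)/def2-SVP in the gas phase of the 2-chlorophenyl member lies 1.8 kcal/mol below that of the 4-nitrophenyl member.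

How long are the two forming bonds at each saddle point? The 2-chlorophenyl member shows 2.10 Å for N1-C3 and 2.14 Å for N6-C8 at the transition state of the 2-chlorophenyl member, and the 4-nitrophenyl member shows 2.13 Å for N1-C3 and 2.16 Å for N6-C8 at the transition state of the 4-nitrophenyl member. How far each bond has come is the next question. By bond order is meant the Wiberg bond order in the IAO basis, at B3LYP-D3(BJ)/def2-SVP. N6-C8 and N1-C3 are about equally far along at the transition state of the 2-chlorophenyl member, and the transition state is early in both members. Across the pair, the two members are about the same in the N6-C8 distance, the mean share of their change in bond order that the two forming bonds have made and the synchronicity, all at the transition state.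

Where does the step end? For the triazoline products, the reaction energy in electronic energy between the separate, relaxed molecules of the two sides at ωB97M-V/def2-TZVP//B3LYP-D3(BJ)/def2-SVP in the gas phase for the 4-nitrophenyl member, -31.2 kcal/mol, and that for the 2-chlorophenyl member, -30.7 kcal/mol, are about the same. Taken from the geometry optimisation itself, the barrier in electronic energy above the separated molecules at B3LYP-D3(BJ)/def2-SVP in the gas phase for the 4-nitrophenyl member, 14.3 kcal/mol, and that for the 2-chlorophenyl member, 14.1 kcal/mol, are about the same.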